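`[N-:9]=[N+:3]=[O:8].CC(C)(C)O/[CH:5]=[CH:6]/C>>CC(C)(C)O[C@@H:5]1[O:8][N:3]=[N:9][C@H:6]1C`

`[N-:9]=[N+:3]=[O:8].C/[CH:6]=[CH:5]/CC#N>>C[C@H:6]1[N:9]=[N:3][O:8][C@@H:5]1CC#N`

One class holds both reactions shown: taken from left to right as drawn, either one is a 1,3-dipolar cycloaddition of nitrous oxide to an alkene.

The single change between the two structures: the group on C5 is a tert-butoxy group in the tert-butoxy member and a cyanomethyl group in the cyanomethyl member. On the left-hand side of each reaction stand two molecules: nitrous oxide, a chain of N9, N3 and O8, and an alkene with a C5-C6 double bond, C6 carrying a methyl group and C5 the changed group. On the right-hand side stands one molecule, a five-membered ring of O8, N3, N9, C6 and C5. The bond changes are the same in both members. O8-C5 forms and N9-C6 forms, and these two new bonds close the ring. C5-C6 drops to a single bond, and O8-N3 drops to a single bond. No bond breaks.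

The changed group sits directly on C5, an atom whose bonds change, on both sides of each reaction. In the tert-butoxy member C5 holds the group's oxygen, which bears a tertiary carbon with three methyl groups. In the cyanomethyl member C5 holds the group's methylene carbon, which bears the cyano group, so the cyano group stands one atom away from C5. On the right-hand side C5 is the ring carbon between O8 and C6, so the group stands next to both of those atoms.

What is compared throughout is the electronic reaction energy at B3LYP-D3(BJ)/def2-SVP; reaction energies are ranked with their signs, the more negative being the lower, and not ranked at 1.0 kcal/mol or less apart; right-hand side less left-hand side, taken between the separate, relaxed molecules of the two sides: that is either member's reaction energy; reactants and products keep their gas-phase structures, and the solvent model is applied to these in a single-point calculation.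

For the reaction energy in the gas phase the calculation returns -13.2 kcal/mol for the tert-butoxy member and -8.5 kcal/mol for the cyanomethyl member; the tert-butoxy member's reaction energy is the lower of the two, by 4.7 kcal/mol.

Taken in a conductor-like polarizable continuum model of acetonitrile, the reaction energy is -14.8 kcal/mol in the tert-butoxy member's case and -10.7 kcal/mol in the cyanomethyl member's, so that the tert-butoxy member lies 4.1 kcal/mol lower.

On paper, the cyanomethyl member's reaction forwards and the tert-butoxy member's backwards add up to an exchange, whose energy is the cyanomethyl member's reaction energy less the tert-butoxy member's.

The shifts from the gas phase to the conductor-like model of acetonitrile are -1.6 kcal/mol (the tert-butoxy member) and -2.2 kcal/mol (the cyanomethyl member); the difference between the two changes by 0.6 kcal/mol, from +4.7 kcal/mol to +4.1 kcal/mol.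

In this class, where 242 pairs of 211 reactions are counted, a reaction energy shifts by 1.8 kcal/mol in the median, a difference by 0.6 kcal/mol (sizes only); eight in ten differences change by 1.3 kcal/mol at most; a lower member can be named in the gas phase in 177 pairs: in the conductor-like model of acetonitrile the same member is lower in 161, the other in 1, and the call is too close in 15; this pair is one of the pairs counted for the class.

In the case of one more pair from this class, the difference in the conductor-like model of acetonitrile can be put equal to the one in the gas phase, a rule that is off by 1.3 kcal/mol or less eight times out of ten; in 161 of the 177 ranked pairs the lower member stays the same; a difference changes by 0.6 kcal/mol in the median, a reaction energy on its own shifts by 1.8 kcal/mol: at least twice as much; whether the continuum model is right in itself, these counts do not say.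

In this pair the difference changes by 0.6 kcal/mol, within the rule's 1.3 kcal/mol; the tert-butoxy member stays the lower member, in the gas phase and in the conductor-like model of acetonitrile.

How often such an estimate holds was counted on some computed cases of the class; for further cases it may hold less often.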